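Which bonds must be made and which must change when `C[c:7]1[n:10][n:5][cH:11][n:1][n:4]1.C[C:9]#[CH:6]>>C[C@:7]12[N:10]=[N:5][C@H:11]([N:1]=[N:4]1)[C:9](C)=[CH:6]2` runs as drawn, and what does its barrier do between two kinds of calculation? As drawn, from left to right, this step is a Diels-Alder reaction of an azine with an alkyne. The bonds to be made are C7-C6 and C11-C9. The azine `C[c:7]1[n:10][n:5][cH:11][n:1][n:4]1` is a six-membered ring of four nitrogen atoms and two carbon atoms, with C7 and C11 opposite each other; C7 carries a methyl group and C11 a hydrogen. The alkyne `[CH:6]#[C:9]C` is propyne, with the triple bond C6-C9; C9 carries a methyl group and C6 a hydrogen. C7, the methyl-bearing ring carbon, bonds to C6, the hydrogen-bearing end of the alkyne; C11, the ring carbon with the hydrogen, bonds to C9, the methyl-bearing end. In the old ring, C7-N4, C7-N10, N1-C11 and N5-C11 each drop to a single bond, while N4-N1 and N10-N5 each rise to a double bond. C6-C9 becomes a double bond. The product `C[C:9]1=[CH:6][C@:7]2(C)[N:4]=[N:1][C@H:11]1[N:5]=[N:10]2` is a bicycle: C7 and C11 are bridgeheads with four single bonds each, joined by three two-atom bridges. Geometries from B3LYP-D3(BJ)/def2-SVP; on them electronic energies in the gas phase, barriers from the separated molecules. -7.9 kcal/mol: by so much this step's barrier moves from B3LYP/def2-SVP, 22.1 kcal/mol, to B3LYP-D3(BJ)/def2-SVP, 14.2 kcal/mol. In its class 182 steps are computed alike, median move -9.1 kcal/mol; eight of ten of those steps lie between -10.9 kcal/mol and -7.2 kcal/mol: this step lies inside that span. Take what B3LYP/def2-SVP gives for the barrier of a next step computed alike, add the class's median, and the result estimates the B3LYP-D3(BJ)/def2-SVP barrier within an allowance of 1.9 kcal/mol: among the steps counted the allowance covered eight of ten or more. Before anything is added, this step's two barriers stand 7.9 kcal/mol apart; the sum with the median, 13.0 kcal/mol, is 1.2 kcal/mol off, within the allowance. The 182 steps counted include this step.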